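A student asks: when this ketene with a bromine on it meets this aromatic aldehyde, which new bond forms first, and how high is the climb?

Good question, and it pays to go slowly, starting with what the drawing tells us. The reaction as drawn is `O=[C:1]=[CH:5]Br.N#Cc1cccc([CH:3]=[O:8])c1>>N#Cc1cccc([C@@H:3]2[C@@H:5](Br)[C:1](=O)[O:8]2)c1`.

Read the left side atom by atom. In `O=[C:1]=[CH:5]Br` the central carbon C1 carries the ketene oxygen and a double bond to C5, and C5 carries the bromine and one hydrogen. In `N#Cc1cccc([CH:3]=[O:8])c1` the aldehyde carbon C3 carries one hydrogen and a double bond to O8, and it sits directly on a benzene ring. The same ring holds a cyano group, meta to C3.

Now the changes that the drawing demands. Two bonds form, C5-C3 and C1-O8. C5-C1 drops to a single bond, and C3-O8 drops to a single bond. The ketene brings C1 and C5, and the aldehyde brings C3 and O8. On the right, `N#Cc1cccc([C@H:3]2[O:8][C:1](=O)[C@@H:5]2Br)c1` holds a four-membered ring. The bromine stays on C5, the aryl group stays on C3, and C1 keeps the oxygen it brought from the ketene. Keep those labels in mind; the whole path is told through them.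

As drawn, from left to right, this step is a [2+2] cycloaddition of a ketene with a carbonyl compound to a beta-lactone.

What would a forecaster say from the structures alone? The forecaster reasoned that C1 should be strongly electrophilic and that the bromine on C5 would sharpen this. It reasoned that the lone pair of O8 would reach toward C1 as the natural first contact. The forecaster expected a negative share of charge to build on C5 and a positive share on C3. It thought that C5 would then swing in to C3 and close the ring. The carbon-oxygen bond should therefore run ahead, and the carbon-carbon bond should lag. The forecaster pictured a path in two stages passing through one saddle. The forecaster judged the transition state to be central, since one bond would be well along while the other would still be long. The forecaster expected the cyano group to make O8 a poorer donor and so to add to the barrier. It argued that a lone pair attacking a carbonyl-like carbon and a four-membered ring being built would both cost energy.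

Now we walk along the computed path. The level is B3LYP-D3(BJ)/def2-SVP in the gas phase and the energies are given in electronic energy, unless something else is named; a barrier is counted from the complex of the two partners. By bond order is meant the Wiberg bond order in the IAO basis, by charge the IAO charge.

What should we watch? Two contacts deserve your eye all the way: the distance from C5 to C3 and the distance from C1 to O8. A point on the climb lets us read them. At 25% of the stretch of the path in which the bonds change the electronic energy at B3LYP-D3(BJ)/def2-SVP in the gas phase is 18.7 kcal/mol above the complex of the two partners, with C5-C3 at 2.57 Å (bond order 0.18), C1-O8 at 1.70 Å (0.49).

Where, then, is the top of the climb? The transition state lies at 29% of the stretch of the path in which the bonds change. And how high is it? The calculation finds an 18.8 kcal/mol barrier in electronic energy above the complex of the two partners at B3LYP-D3(BJ)/def2-SVP in the gas phase. Beside that figure stands a 23.6 kcal/mol barrier in electronic energy above the complex of the two partners at ωB97M-V/def2-TZVP//B3LYP-D3(BJ)/def2-SVP in the gas phase. On the height of the climb: the blind forecast of 27.0 kcal/mol for the barrier in electronic energy above the complex of the two partners at B3LYP-D3(BJ)/def2-SVP in the gas phase came out 8.2 kcal/mol too high. The blind forecast that the transition state would be central does not hold: judged by how far the bond changes have come, the transition state is early.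

Now go past the saddle point and look at the same two contacts again. At 50% of the stretch of the path in which the bonds change the electronic energy at B3LYP-D3(BJ)/def2-SVP in the gas phase is 17.1 kcal/mol above the complex of the two partners, with C5-C3 at 2.32 Å (bond order 0.42), C1-O8 at 1.47 Å (0.80). The point at 50% of that stretch is not the path's end: its energy stands 41.9 kcal/mol above the minimum at the product end of the path. The whole step comes with a reaction energy of -24.8 kcal/mol in electronic energy between the minima at the two ends of the path at B3LYP-D3(BJ)/def2-SVP in the gas phase.

Do the two bonds change together or one after the other? C1-O8 reaches half of its change at 27% of the stretch of the path in which the bonds change, and C5-C3 reaches half of its change at 55% of that stretch. Turning to the sequence, the blind forecast that C1-O8 would change before C5-C3 along the path holds: along the path C5-C3 lags behind C1-O8. The forecast that the path would run in two stages does not hold: along the path the bonds change in one stage.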